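In `CO[C:3]1=[C:2]([Si](C)(C)C)[CH2:9][C:8](=O)[O:4][CH2:5]1>>CO[C:3]([C:2]([Si](C)(C)C)=[CH2:9])=[CH2:5].O=[C:8]=[O:4]` two single bonds of the ring have to break, C9-C8 and C5-O4, and double bonds have to be made in their place. The starting material is a six-membered cyclic ester, its ring made up of C3, C2, C9, C8, O4 and C5. The one carbon-carbon double bond of the ring joins C3 and C2. C3 carries a methoxy group and C2 carries a trimethylsilyl group. C9 is a methylene group lying between C2 and the carbonyl carbon C8. C5 is a methylene group lying between C3 and the ring oxygen O4. C8 carries the carbonyl oxygen as well as O4. Each bond that breaks runs from one of these methylene carbons into the ester link. Cutting both opens the ring and leaves two molecules. One holds C8 with its two oxygens: O4-C8 rises to a double bond, and this molecule is carbon dioxide. The other is an open chain of the four carbons C5, C3, C2 and C9: C9-C2 and C3-C5 each rise to a double bond, and C2-C3 drops to a single bond. This molecule is a diene, with C9 and C5 as its methylene ends. We have computed 36 reactions of this reaction's class ourselves and counted them into a card (the numbers of one class's reactions, counted together); as drawn, each of them is a retro-hetero-Diels-Alder loss of carbon dioxide from a 3,6-dihydro-2-pyranone to a diene; these reactions all start from a 3,6-dihydro-2-pyranone with groups at positions 4 and 5. Energies are electronic energies at ωB97M-V/def2-TZVP//B3LYP-D3(BJ)/def2-SVP in the gas phase; a barrier counts from the minimum at the reactant end of the path. With 44.0 kcal/mol as their median, eight of ten of the card's barriers fall between 35.6 kcal/mol and 48.6 kcal/mol. On its own members, one left out at a time, the card's estimate errs by 3.0 kcal/mol on the mean and stays within two kcal/mol for 58% of them. Made without this reaction, the estimate is 44.0 kcal/mol. The calculation on this reaction itself puts the barrier at 45.1 kcal/mol. The range of eight in ten of the card's barriers has this one inside it. The estimate is 1.1 kcal/mol too low; this miss is smaller than the card's mean error, 3.0 kcal/mol. At the saddle point, for C9-C8 the card's middle eight tenths run from 1.69 Å to 1.80 Å, the card's estimate is 1.72 Å, the calculated length 1.70 Å; for C5-O4 the card's middle eight tenths run from 2.17 Å to 2.26 Å, the card's estimate is 2.21 Å, the calculated length 2.17 Å.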